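`CO[C@:8]1(c2ccncc2)[CH:7]=[CH:9][C:5]1=O`

C5-C8 breaks, and that is the one sigma-type loss on the list: no new bond forms between atoms that were apart. The rest is a shift of bond order along the same carbons. C7-C8 rises to a double bond, C5-C9 rises to a double bond, and C9-C7 drops to a single bond.

Now the molecule itself. The reactant is `CO[C@]1(c2ccncc2)C=CC1=O`, a four-membered carbocyclic ketone with one ring double bond. With labels it reads `CO[C@:8]1(c2ccncc2)[CH:7]=[CH:9][C:5]1=O`. Going round the ring: C5 is the carbonyl carbon, C9 and C7 are the two alkene carbons, each with one hydrogen, and C8 is the saturated carbon that closes the ring back to C5. C8 carries both substituents, a methoxy group and a pyridyl group. The pyridyl group is a six-membered aromatic ring with one nitrogen, joined through the ring carbon opposite that nitrogen. With these two groups and two different ring neighbours, C8 is a stereocentre as drawn.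

The product is `CO/C(=C\C=C=O)c1ccncc1`, labelled `CO/[C:8](c1ccncc1)=[CH:7]\[CH:9]=[C:5]=O`, an open chain that runs C8, C7, C9, C5 and ends at the oxygen. The four-membered ring is gone, and so is the stereocentre at C8. The methoxy group and the pyridyl group both stay on C8, which is now an alkene carbon at the far end of the chain. As drawn, the alkene has a set geometry: the methoxy group is on the same side as C9, and the pyridyl group is on the other side. C7 and C9 each keep their hydrogen. C5 keeps its oxygen and now carries two double bonds, one to C9 and one to that oxygen.

As drawn, this reaction is an electrocyclic ring opening of a cyclobutenone to a vinylketene; a card of that class is counted over 45 such reactions that we have computed ourselves, each with a path that joins its two ends; all of them lie outside the larger kinds of reactant in this class, and have an aryl or hetaryl group as their varied group. Energies are electronic energies at ωB97M-V/def2-TZVP//B3LYP-D3(BJ)/def2-SVP in the gas phase; a barrier counts from the minimum at the reactant end of the path. From 21.7 kcal/mol to 32.7 kcal/mol run the middle eight tenths of the card's barriers; the median of all is 26.0 kcal/mol. With each member left out in turn, the median of the others misses its barrier by 3.2 kcal/mol on the mean and comes within two kcal/mol for 42% of them. This reaction's own estimate, made without it, is 25.9 kcal/mol. The barrier from the calculation itself is 32.4 kcal/mol. That lies inside the span of the card's middle eight tenths. At 6.5 kcal/mol too low, the estimate's miss is larger than the card's mean error of 3.2 kcal/mol. At the saddle point, C5-C8 measures 2.09 Å to 2.17 Å in eight of ten of the card's reactions, 2.13 Å by the card's estimate and 2.15 Å in the calculation. By how far its bonds have changed, this is a late transition state.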